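On the azimine `CC(=O)[N-:5]/[N+:7](C)=[N:1]/C` the terminal nitrogen N5 carries the formal negative charge and an acetyl group, the central nitrogen N7 carries the formal positive charge and a methyl group, and the other terminal nitrogen N1, joined to N7 by a double bond, carries a methyl group. On the alkene `CO[C:3](C)=[CH2:4]` the carbon C3 bears a methoxy group and a methyl group, while C4 is an unsubstituted methylene end. The product drawn from these two molecules is `CO[C@@:3]1(C)[N:5](C(C)=O)[N:7](C)[N:1](C)[CH2:4]1`. The step drawn here, read from left to right, is a 1,3-dipolar cycloaddition of an azimine to an alkene. Two new bonds are drawn: N1-C4 forms between the methyl-bearing terminal nitrogen and the methylene end, and N5-C3 forms between the acetyl-bearing nitrogen and the carbon with the methoxy group. N1-N7 drops to a single bond, and C4-C3 drops to a single bond. The new ring has five members, and the formal charges on N5 and N7 are gone. C3 is now a stereocentre with four different neighbours, and N1 and N5 each have three single bonds. In this class two molecules meet at the saddle point; its barriers here are measured from the separated molecules, at B3LYP-D3(BJ)/def2-SVP, gas phase, on that level's own geometries and harmonic frequencies. To the electronic barrier is added the change in zero-point energy, the energy that a molecule's vibrations keep even at absolute zero. For this step the calculation gives 5.9 kcal/mol in electronic energy and 7.6 kcal/mol with zero-point energy: its correction is +1.7 kcal/mol. +1.6 kcal/mol is the median correction over 198 of the class's steps, and +1.2 kcal/mol to +2.0 kcal/mol holds four in five of them; the step told here lies inside that range. For a further step of the class: its electronic barrier plus 1.6 kcal/mol, margin 0.4 kcal/mol: enough in at least four of five counted steps. The rule's answer for this step is 7.5 kcal/mol, the calculated barrier 7.6 kcal/mol; they part by 0.1 kcal/mol: inside the margin. With the geometries unchanged, a better level, ωB97M-V/def2-TZVP, gives this step an electronic barrier of 14.4 kcal/mol.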